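`c1ccc([C@H:4]2[CH:8]=[CH:9][O:5]2)nc1`

Start with the bonds. O5-C4 has to break. No bond has to form between atoms that start unbonded. O5-C9 rises to a double bond. C8-C4 rises to a double bond. C9-C8 drops to a single bond. That is my bookkeeping, and I check it against the drawing.

Here is the reaction: `c1ccc([C@H:4]2[CH:8]=[CH:9][O:5]2)nc1>>c1ccc(/[CH:4]=[CH:8]/[CH:9]=[O:5])nc1`.

Now the left side. C4, C8, C9 and O5 form a four-membered ring. C4 carries one hydrogen and a pyridine ring, attached through the carbon next to the ring nitrogen. C8 and C9 share the ring's double bond. O5 is bonded to C9 and to C4. C4 is a stereocentre as drawn.

Now the right side. The four-membered ring is gone. An open chain runs from the pyridine ring through C4, C8 and C9 to O5. C4 is double-bonded to C8, C9 carries a double bond to O5, and the stereocentre at C4 has disappeared. The pyridine ring is drawn alike on both sides. Both sides hold the same atoms, so one molecule is rearranging.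

The step drawn here, read from left to right, is a four-electron ring opening of a 2H-oxete.

The path has a single stage.

Now I need energies and bond orders, and I fix how to read them. Unless the sentence names something else, read every energy as electronic energy at B3LYP-D3(BJ)/def2-SVP in the gas phase and every barrier as measured from the minimum at the reactant end of the path. Bond orders are Wiberg bond orders in the IAO basis.

The bond to watch is O5-C4. At 3% of the stretch of the path in which the bonds change, the electronic energy at B3LYP-D3(BJ)/def2-SVP in the gas phase is 6.5 kcal/mol above the minimum at the reactant end of the path, with O5-C4 at 1.57 Å (bond order 0.86).

Where does the transition state lie? The transition state comes at 56% of the stretch of the path in which the bonds change.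

How high does the path go there? The calculation gives a barrier of 19.6 kcal/mol above the minimum at the reactant end of the path, in electronic energy at B3LYP-D3(BJ)/def2-SVP in the gas phase. Beside it stands a barrier of 23.7 kcal/mol above the minimum at the reactant end of the path, in electronic energy at ωB97M-V/def2-TZVP//B3LYP-D3(BJ)/def2-SVP in the gas phase.

How far has the bond change come at that saddle point? Judged by how far the bond change has come at the transition state, 48% (under 40% early, over 60% late), the transition state is central; the per cent of the stretch says where it lies on the way, which is another measure.

At what point does O5-C4 reach the middle of its change? O5-C4 reaches half of its change at 58% of the stretch of the path in which the bonds change.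

I go back to O5-C4 on the other side of the saddle point. At 94% of the stretch of the path in which the bonds change, the electronic energy at B3LYP-D3(BJ)/def2-SVP in the gas phase is 8.0 kcal/mol above the minimum at the reactant end of the path, with O5-C4 at 2.24 Å (bond order 0.14). The path goes on beyond the point at 94% of that stretch: the energy there is still 39.0 kcal/mol above the minimum at the product end of the path. The step has a reaction energy of -31.0 kcal/mol between the minima at the two ends of the path, in electronic energy at B3LYP-D3(BJ)/def2-SVP in the gas phase.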